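Question: what does this step do to its bonds, how does its barrier differ between two kinds of calculation, and what is to be allowed for on a next step of its class? In `C[O:6][CH2:9][N:3]=[C:1]=N>>[H]/N=[C:1](\[N:3]=[CH2:9])[O:6]C`, a methoxy group sits on the methylene carbon C9, and C9 is bonded to N3, the inner nitrogen of a carbodiimide unit whose central carbon is C1 and whose outer nitrogen bears one hydrogen. By its class are meant the steps of two public data sets, computed anew, that share its pattern of bonds formed, broken and changed in order between the same elements.

The reactant is an open chain: a methyl group on O6, O6 on C9, C9 on N3, and N3 doubly bonded to C1, which is doubly bonded in turn to the terminal nitrogen. C9 carries two hydrogens besides O6 and N3. C1 carries no hydrogen, and both of its neighbours in the reactant are nitrogens. Neither side of the step has a formal charge, and the two structures are isomers.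

In the step, O6 changes carbon: the C9-O6 bond breaks and the O6-C1 bond forms. The methyl group stays on O6, so the methoxy group remains whole. Two further bonds change order: N3-C1 drops to a single bond, and C9-N3 rises to a double bond. The bond from C1 to the terminal nitrogen is drawn double on both sides, and that nitrogen keeps its hydrogen. At the saddle point the reacting atoms O6, C9, N3 and C1 form a ring of four atoms. The product has the methoxy group on C1, and C9 is now a terminal methylene group bearing its two hydrogens.

On geometries from B3LYP-D3(BJ)/def2-SVP throughout: electronic energies in the gas phase, with barriers from the minimum at the reactant end of the path. 50.7 kcal/mol at B3LYP/def2-SVP, 50.3 kcal/mol at B3LYP-D3(BJ)/def2-SVP: this step's barrier moves by -0.4 kcal/mol between the two. In its class, 72 steps computed alike, the same change comes to -0.7 kcal/mol in the median and to between -1.3 kcal/mol and -0.2 kcal/mol in eight of ten: this step lies inside that span. What to allow for on a next step of this class computed alike: 0.6 kcal/mol around the barrier at B3LYP/def2-SVP with the class's median added, as in eight of ten or more of these steps. For this step too the sum came within the allowance: 50.0 kcal/mol, 0.3 kcal/mol from its barrier at B3LYP-D3(BJ)/def2-SVP; with nothing added the two barriers lie 0.4 kcal/mol apart; this step is one of the 72 steps counted.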